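`C[C:5](C)=[N:2]/[C:9](C)=[CH:4]/O`

The bonds to be made and broken lie among C5, C4, C9 and N2 in `C[C:5](C)=[N:2]/[C:9](C)=[CH:4]/O>>C[C:5]1(C)[N:2]=[C:9](C)[CH:4]1O`.

This step is classed by the bonds that change in it: a carbon-carbon bond forms, a carbon-nitrogen single bond becomes a double bond, a carbon-carbon double bond becomes a single bond and a carbon-nitrogen double bond becomes a single bond; the other members are steps that start from one molecule, taken from a public data set and computed anew, that share this pattern. Of a structure only the changing bonds, and which of them have an atom in common, decide on membership; 10 non-hydrogen atoms is the largest member's size.

What is the reactant? It is an open chain in which C5, N2, C9 and C4 stand in a row. C5-N2 and C9-C4 are double bonds, and the single bond C9-N2 joins them. C5 carries two methyl groups, C9 carries one methyl group, and C4 carries a hydroxyl group and one hydrogen. N2 carries no substituent.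

Which atoms become bonded? The two outer atoms of that row, C5 and C4, are the ones that join: C5-C4 forms. In the same step C9-C4 drops to a single bond, C5-N2 drops to a single bond, and C9-N2 rises to a double bond. At the saddle point the reacting atoms form a ring of four atoms.

What does the product contain? It is a ring of four atoms with one carbon-nitrogen double bond in it. C4, with its hydroxyl group and hydrogen, now has single bonds to both ring carbons beside it, and C5, with its two methyl groups, now has four single bonds.

Gas phase, electronic energies, barriers from the minimum at the reactant end of the path; the geometries come from B3LYP-D3(BJ)/def2-SVP.

At M06-2X/def2-TZVP this step's barrier is 36.2 kcal/mol, at ωB97M-V/def2-TZVP 34.1 kcal/mol: a move by -2.1 kcal/mol. The 289 steps of its class computed alike show -2.1 kcal/mol in the median for that change, eight of ten between -2.8 kcal/mol and -1.5 kcal/mol: this step lies inside that span. What carries over to a next step computed alike is the barrier at M06-2X/def2-TZVP plus the class's median, with an allowance of 0.7 kcal/mol, as an estimate of the barrier at ωB97M-V/def2-TZVP: of the steps counted, eight of ten or more bear that out. Left as it stands, this step's 36.2 kcal/mol at M06-2X/def2-TZVP lies 2.1 kcal/mol from its barrier at ωB97M-V/def2-TZVP; once the median is added the distance is 0.0 kcal/mol (the sum: 34.1 kcal/mol): within the allowance. This step is itself among the 289 steps counted.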